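A: We stand at the reactant end of the path, in `C=[C:9](C)[C@@H:5](O)[CH2:1][CH:7]=O`, and the step ahead of us is `C=[C:9](C)[C@@H:5](O)[CH2:1][CH:7]=O>>O[CH:5]=[CH2:1].C=[C:9](C)[CH:7]=O`.

B: Walk me through the skeleton. What is bonded to what?

A: C5 carries the hydroxyl group. On one side it is bonded to C9, which bears a methyl group and a terminal methylene through a double bond. On the other side it is bonded to C1, a methylene carbon, and C1 is bonded to C7, the aldehyde carbon.

B: And on the other side of the arrow?

A: Two molecules. One is `[CH2:1]=[CH:5]O`, made of C5 and C1 with the hydroxyl group still on C5. The other is `C=[C:9](C)[CH:7]=O`, where C7 keeps its oxygen and C9 keeps its methyl group and its methylene.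

B: Then list the changes.

A: C5-C9 breaks. C1-C7 breaks. C9-C7 forms, a new bond. C5-C1 rises to a double bond. The reacting atoms form a ring of four atoms at the transition state.

B: Does any hydrogen change its carbon? Does the hydroxyl group do anything?

A: As drawn, C1 has two hydrogens on both sides of the arrow, and C5 and C7 have one each. The hydroxyl group stays whole on C5.

B: So three questions stay open. Where on the path does the transition state lie, how high is it, and do these bonds change at once or one after the other?

A: Some ground for the numbers. Here, unless something else is named, an energy here is an electronic energy at B3LYP-D3(BJ)/def2-SVP in the gas phase, and a barrier is counted from the minimum at the reactant end of the path. Also, charges are IAO charges and bond orders are Wiberg bond orders in the IAO basis. Now look at the gap between C9 and C7, and at the two bonds beside it in the ring of reacting atoms. 2% into the stretch of the path in which the bonds change, the electronic energy at B3LYP-D3(BJ)/def2-SVP in the gas phase stands at 20.0 kcal/mol above the minimum at the reactant end of the path; C9-C7 is 2.34 Å long (bond order 0.06), C5-C9 is 1.65 Å long (0.91), C1-C7 is 1.52 Å long (0.97).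

B: Where does the top of the climb come?

A: The transition state comes at 51% of the stretch of the path in which the bonds change, and judged by how far the bond changes have come, the transition state is central.

B: How high is that top?

A: The climb comes out as a 75.3 kcal/mol barrier in electronic energy above the minimum at the reactant end of the path at B3LYP-D3(BJ)/def2-SVP in the gas phase. Beside it stands a 79.8 kcal/mol barrier in electronic energy above the minimum at the reactant end of the path at ωB97M-V/def2-TZVP//B3LYP-D3(BJ)/def2-SVP in the gas phase.

B: Past the top, what is there to look at?

A: C7 and C5 are the atoms to watch. Each holds C1 in the reactant, and only C5 holds C1 in the products. Keep the same three contacts in view. 74% into the stretch of the path in which the bonds change, the electronic energy at B3LYP-D3(BJ)/def2-SVP in the gas phase stands at 57.9 kcal/mol above the minimum at the reactant end of the path; C9-C7 is 1.58 Å long (bond order 0.92), C5-C9 is 2.47 Å long (0.03), C1-C7 is 1.86 Å long (0.42). At 74% of that stretch the path is not yet at its end: the energy there lies 46.1 kcal/mol above the minimum at the product end of the path. The calculation has a reaction energy in electronic energy between the minima at the two ends of the path at B3LYP-D3(BJ)/def2-SVP in the gas phase that comes to 11.8 kcal/mol.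

B: Do the bonds change at once, or one after the other? And how does C9-C7 stand against C1-C7?

A: Along the path the bonds change in one stage, and along the path C9-C7 changes before C1-C7.

B: And C5-C9 against C1-C7?

A: Along the path C5-C9 changes before C1-C7.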